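A: Start at the reactant end of the path, with every bond as drawn. The step is `CO[C:1]1=[N:2][C@@H:5]([Si](C)(C)C)[CH2:7]1>>CO[C:1](/[N:2]=[CH:5]\[Si](C)(C)C)=[CH2:7]`.

B: Read me the left side.

A: A four-membered ring carrying a methoxy group and a trimethylsilyl group. The methoxy group stands on C1, which shares a double bond with N2. N2 is joined to C5, the ring carbon with the trimethylsilyl group and one hydrogen. C7 is the methylene that links C5 back to C1 and closes the ring.

B: And the right side?

A: An open chain, with the ring gone. C7 is now a methylene end, doubly bonded to C1. C1 keeps the methoxy group and has N2 as its third neighbour. N2 is doubly bonded to C5, and C5 keeps the trimethylsilyl group and its hydrogen. The chain holds two double bonds, joined through the single bond between C1 and N2.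

B: Then list the changes.

A: One bond breaks: C7-C5. C7-C1 rises to a double bond, N2-C5 rises to a double bond, and C1-N2 drops to a single bond. Both groups stay on the atoms that carry them on the left.

A: As drawn, from left to right, this step is a four-electron ring opening of a 1-azetine.

B: Then here is what is open. Where does the transition state lie along the stretch in which the bonds change? How high is it? In how many stages do the bonds change? And how do the two ends of the path compare in energy?

A: For the heights, what follows is electronic energy at B3LYP-D3(BJ)/def2-SVP in the gas phase wherever nothing else is named, with each barrier counted from the minimum at the reactant end of the path. For the bonds, the bond orders are of Wiberg's kind, in the IAO basis.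

B: Which bond do we watch along the way?

A: The one that breaks, C7-C5. Look at the distance between C5 and C7 in the ring: at 1% of the stretch of the path in which the bonds change the electronic energy at B3LYP-D3(BJ)/def2-SVP in the gas phase is 10.0 kcal/mol above the minimum at the reactant end of the path, with C7-C5 at 1.71 Å (bond order 0.93).

B: Now go to the top of the climb. Where does the transition state lie?

A: The transition state comes at 45% of the stretch of the path in which the bonds change. The climb to it comes out as a 33.4 kcal/mol barrier in electronic energy above the minimum at the reactant end of the path at B3LYP-D3(BJ)/def2-SVP in the gas phase. Beside that stands a 37.2 kcal/mol barrier in electronic energy above the minimum at the reactant end of the path at ωB97M-V/def2-TZVP//B3LYP-D3(BJ)/def2-SVP in the gas phase.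

B: Where on that stretch is the midpoint of the change in the breaking ring bond?

A: C7-C5 reaches half of its change at 46% of the stretch of the path in which the bonds change.

B: How does the transition state sit between the two ends of the change?

A: Judged by how far the bond changes have come, the transition state is central.

B: And the number of stages?

A: Along the path the bonds change in one stage.

B: Take the last point of the stretch. What is left between C5 and C7 there, and how high does the molecule stand?

A: At 100% of the stretch of the path in which the bonds change the electronic energy at B3LYP-D3(BJ)/def2-SVP in the gas phase is 12.1 kcal/mol above the minimum at the reactant end of the path, with C7-C5 at 2.71 Å (bond order 0.11). At 100% of that stretch the path is not yet at its end: the energy there lies 6.3 kcal/mol above the minimum at the product end of the path. The calculation gives a reaction energy of 5.8 kcal/mol in electronic energy between the minima at the two ends of the path at B3LYP-D3(BJ)/def2-SVP in the gas phase.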